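`COc1c(OC)[cH:7][c:5]2c(nc(-c3ccc(Cl)cc3)[n:4][c:6]2-[n:1]2[n:2]nc3ccc[cH:3][c:8]32)c1OC`

Look first at the single bond N1-C6, the part of this molecule that moves: `COc1c(OC)[cH:7][c:5]2c(nc(-c3ccc(Cl)cc3)[n:4][c:6]2-[n:1]2[n:2]nc3ccc[cH:3][c:8]32)c1OC`. At one end of that bond, N1 belongs to a five-membered ring rich in nitrogen, fused to a benzene ring. At the other end, C6 belongs to a six-membered ring holding N4, fused to a second benzene ring that carries methoxy groups, and a chlorophenyl ring hangs further out on that same six-membered ring. The step is the passage of two joined aromatic rings through one plane. Which atoms flank that bond? Next to the axis, C8 belongs to a fused ring, N2 is bare, C5 belongs to a fused ring and N4 is bare. Where do they go as the two rings pass? In the flat form C8 lines up with N4, and N2 with C5. The source of both geometries and energies is a neural network potential, OrbMol v2.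

The forecaster, given only the drawing and the motion, reasoned that N1-C6 joined two pi systems at the electron-poor carbon C6, which ought to favour flatness. In the flat form with C8 facing N4, H3 was taken to point gently at the lone pair of N4, while the lone pair of N2 met H7 in a mildly attractive but tight contact. The start was therefore pictured as a shallow minimum, twisted just enough to ease the squeeze on H7 while keeping most of the conjugation, and passage through this form was thought to cost very little. The real cost, the forecaster judged, lay in the opposite flat arrangement, where H3 ran into H7 and N2 met the lone pair of N4. The splayed substituents of the five-membered ring and the give in the bonds were expected to soften that meeting, and the methoxy groups and the chlorophenyl ring were dismissed as remote. The overall barrier was accordingly assigned to that hydrogen-hydrogen clash.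

Now turn to the calculation. The potential mimics ωB97M-V/def2-TZVPD. Read the energies that follow on one scale. Numbers mean gas-phase electronic energy, counted from the first minimum. How tall is the barrier? The path climbs to a saddle point 1.7 kcal/mol above the start. The barrier comes from a single starting conformer. And where does the path finish? The end lies at 0.3 kcal/mol against the start, which counts as level. How far do the rings turn along the way? The twist of one ring against the other moves from about 30° through 6° at the saddle point to about 30°. The dihedral angle C8-N1-C6-C5 measures 175° at the saddle point. What happens to the moving bond itself? N1-C6 keeps the value 1.41 Å from start to end. And the angle at N1? At the transition state the angle C8-N1-C6 comes to 129°; it is 128° before the turn and 128° after the turn. Which atoms meet at the top of the climb? On the edge where C8 faces N4, the closest contact at the saddle point is H3···N4 at 2.45 Å. On the edge where N2 faces C5, the closest contact at the transition state is N2···H7 at 2.13 Å.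

Now set the forecast beside these results. How did the twist fare? The forecast of 25° for the twist at the start was about 5° too narrow. And the energy? On the barrier the forecaster gave 8.0 kcal/mol, which is 6.3 kcal/mol too high. What became of the opposite arrangement the forecaster blamed? A second flat form, C8 beside C5, was left out.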